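In `C[C:2]1=[CH:3]C[CH:8]=[CH:4]1.FC(F)(F)[CH:1]=[O:9]>>C[C:2]1=[CH:4][C@@H:8]2C[C@H:3]1[C@@H:1](C(F)(F)F)[O:9]2`, a methyl group sits on C2, next to the reacting carbon C3, and a trifluoromethyl group sits on the reacting carbon C1. The step drawn here, read from left to right, is a hetero-Diels-Alder reaction of a diene with a heterodienophile. The diene `C[C:2]1=[CH:3]C[CH:8]=[CH:4]1` is a five-membered carbon ring with the double bonds C3-C2 and C4-C8, joined by the single bond C2-C4, and with a methylene carbon between C3 and C8. The heterodienophile `[O:9]=[CH:1]C(F)(F)F` is trifluoroacetaldehyde, with the double bond C1-O9. The product `C[C:2]1=[CH:4][C@@H:8]2C[C@H:3]1[C@@H:1](C(F)(F)F)[O:9]2` is a single bicyclic molecule, a cyclic ether whose oxygen O9 links C1 and C8. Two bonds form: the new bond C3-C1 joins carbon to carbon, and the new bond C8-O9 joins carbon to oxygen. C3-C2 drops to a single bond, C4-C8 drops to a single bond, and C1-O9 drops to a single bond. C2-C4 rises to a double bond, the one double bond of the product. A six-membered ring of C3, C2, C4, C8, O9 and C1 closes, and the methylene carbon bridges C3 and C8. C1, C3 and C8 each carry one hydrogen and are stereocentres in the product, with the configurations given in its structure. Electronic energies in the gas phase are used throughout; reaction energies are differences between the separate, relaxed molecules of the two sides; the geometries come from B3LYP-D3(BJ)/def2-SVP and stay the same at both levels. This step's reaction energy reads -14.0 kcal/mol at B3LYP/def2-SVP and -20.7 kcal/mol at B3LYP-D3(BJ)/def2-SVP; that is a shift of -6.7 kcal/mol. Over 648 counted steps of this class, the same change of level shifts the reaction energy by -6.7 kcal/mol in the median, by -8.3 kcal/mol to -5.1 kcal/mol in eight of ten; among those counted, this step lies inside that span. For a further step in this class, the reaction energy at B3LYP-D3(BJ)/def2-SVP is estimated as the one at B3LYP/def2-SVP less 6.7 kcal/mol, with a margin of 1.6 kcal/mol (how far the span above reaches from its median); such a margin covers the move from one level to the other and says nothing of the error left at the second. On this step -14.0 kcal/mol less 6.7 kcal/mol gives -20.7 kcal/mol, which is the value computed at B3LYP-D3(BJ)/def2-SVP to the tenth.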